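`C[C@H:4]1[CH:8]=[C:7](c2ccc([N+](=O)[O-])cc2)[CH2:2][C:5]1=[O:9]`

A: When the group on C7 changes, which of the two bonds to C5 changes with it at the transition state?

B: Start with the structures. What is the pair?

A: The 4-nitrophenyl member is `C[C@H:4]1[CH:8]=[C:7](c2ccc([N+](=O)[O-])cc2)[CH2:2][C:5]1=[O:9]` and the formyl member is `C[C@H:4]1[CH:8]=[C:7](C=O)[CH2:2][C:5]1=[O:9]`. Each is a five-membered ring with a carbonyl group and a methyl group. The two differ in one group and in nothing else.

B: And the reaction?

A: The ring gives up C5 and O9 as carbon monoxide and opens to a diene, here for the 4-nitrophenyl member: `C[C@H:4]1[CH:8]=[C:7](c2ccc([N+](=O)[O-])cc2)[CH2:2][C:5]1=[O:9]>>C/[CH:4]=[CH:8]/[C:7](c1ccc([N+](=O)[O-])cc1)=[CH2:2].[C-:5]#[O+:9]`. C4-C5 and C2-C5 break. C4-C8 and C7-C2 rise to double bonds, C5-O9 rises to a triple bond, and C8-C7 drops to a single bond.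

B: Where does the varied group sit relative to all that?

A: On C7, which is itself a reacting atom. C7 is bonded to C2, and C8 stands between C7 and C4.

B: Two questions, then. Does the barrier respond to the swap at all, and which bond at C5 responds?

A: Energies come first. Energies are given in electronic energy at ωB97M-V/def2-TZVP//B3LYP-D3(BJ)/def2-SVP in the gas phase, unless something else is named, and a barrier is counted from the reactant at its lowest located minimum. In the calculation, from the formyl member to the 4-nitrophenyl member the barrier in electronic energy above the reactant at its lowest located minimum at ωB97M-V/def2-TZVP//B3LYP-D3(BJ)/def2-SVP in the gas phase goes up by 1.6 kcal/mol, from 52.9 kcal/mol to 54.5 kcal/mol.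

B: Now the transition states. C2 is the neighbour of the group's carbon. How long is C2-C5?

A: C2-C5 at the transition state of the 4-nitrophenyl member, 2.05 Å, is longer than that bond at the transition state of the formyl member, 1.93 Å.

B: And C4-C5, at the other side of the ring?

A: C4-C5 at the transition state of the 4-nitrophenyl member, 2.20 Å, is shorter than that bond at the transition state of the formyl member, 2.36 Å.

B: How far has each bond come in terms of bond order?

A: The bond orders are of Wiberg's kind, in the IAO basis, at B3LYP-D3(BJ)/def2-SVP. For C2-C5, the share of its change in bond order that C2-C5 has made at the transition state of the 4-nitrophenyl member, 54%, is larger than that at the transition state of the formyl member, 47%. For C4-C5, the share of its change in bond order that C4-C5 has made at the transition state of the formyl member, 71%, is larger than that at the transition state of the 4-nitrophenyl member, 63%.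

B: Within the formyl member, which of the two stands further along?

A: C4-C5 is further along than C2-C5 at the transition state of the formyl member.

B: And the two distances within the 4-nitrophenyl member?

A: C2-C5 at the transition state of the 4-nitrophenyl member, 2.05 Å, is shorter than C4-C5, 2.20 Å.

B: Where on the path do these saddle points stand?

A: The optimised structures place them plainly: the transition state is central in both members.

B: Where does the step end?

A: At the separated products, the reaction energy in electronic energy between the separate, relaxed molecules of the two sides at ωB97M-V/def2-TZVP//B3LYP-D3(BJ)/def2-SVP in the gas phase for the formyl member, 24.5 kcal/mol, and that for the 4-nitrophenyl member, 24.4 kcal/mol, are about the same.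

B: Does the barrier go with the C2-C5 distance at the transition state?

A: In this pair the lower barrier in electronic energy above the reactant at its lowest located minimum at ωB97M-V/def2-TZVP//B3LYP-D3(BJ)/def2-SVP in the gas phase goes with the shorter C2-C5 distance at the transition state.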